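On the left of `COc1ccccc1[C@@H:1]1[CH2:3][C:4](=O)[O:9]1>>COc1ccccc1[CH:1]=[CH2:3].O=[C:4]=[O:9]`, C1 carries one hydrogen and a phenyl ring whose methoxy group stands ortho to the carbon bearing C1; C3, next to it, is a methylene; C4 is a carbonyl carbon; and O9 links C4 back to C1. The reactant is thus a four-membered lactone, a ring of three carbons and one oxygen. C1 is its one stereocentre, and neither product has a stereocentre. No atom in any drawn structure bears a formal charge.

The right side of the arrow shows two separate molecules: an aryl alkene and carbon dioxide. What has to happen can be worked out from the ring alone. The ring has four bonds, and two fragments that each keep a pair of ring atoms can only part if two ring bonds that share no atom are cut. The fragments as drawn name these two: C3-C4 breaks and C1-O9 breaks. The two ring bonds that remain stay within their fragments. C3-C1 rises to a double bond and becomes the alkene, with C3 as its methylene end. O9-C4 rises to a double bond, and C4, which keeps its carbonyl oxygen, becomes the carbon of carbon dioxide. Every ring atom therefore stands in two changing bonds. No hydrogen changes place: C1 keeps its one and C3 its two. The phenyl ring and its methoxy group change no bond and stay on C1, so the alkene is a styrene with the methoxy group ortho to the vinyl group. One saddle point connects the lactone at one end of the path with the alkene and carbon dioxide at the other.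

No structure was relaxed in a solvent: each number there rests on single points at the gas-phase geometries and is set against the gas phase; energies are electronic, at B3LYP-D3(BJ)/def2-SVP, the barrier counted from the minimum at the reactant end of the path; 0.5 kcal/mol or less counts as about the same. This ring cleavage has a barrier of 31.1 kcal/mol in the gas phase. The conductor-like model lowers the barrier by 8.0 kcal/mol in acetonitrile and lowers it by 4.1 kcal/mol in toluene. SMD lowers the barrier by 6.7 kcal/mol in acetonitrile and lowers it by 3.1 kcal/mol in toluene. For acetonitrile SMD leaves the barrier 1.3 kcal/mol above the conductor-like model's, the larger of the two gaps between the models. Charges are IAO charges. The labelled atoms are the benzylic carbon C1, the methylene carbon C3, the carbonyl carbon C4 and the ring oxygen O9; at them C3-C4 and C1-O9 break, while C3-C1 and O9-C4 rise to double bonds. At the transition state the labelled atoms bear 0.20 e more charge, signs aside, than at the reactant end of the path. Take 100 steps computed alike whose labelled atoms bear over 0.10 e more charge, signs aside, at the transition state: acetonitrile in the conductor-like model lowers the barrier in 62 of them, leaves it about the same in 21 and raises it in 17; this step is among the 62 with the lower barrier; in SMD acetonitrile lowers this step's barrier. With the geometries unchanged, a better level, ωB97M-V/def2-TZVP, gives this step a gas-phase barrier of 38.3 kcal/mol.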